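Let us start with what you can read off the two drawings. The first molecule, `Clc1ccco1`, is a five-membered ring holding one oxygen and four carbons. With its labels it reads `Cl[c:5]1o[cH:6][cH:4][cH:3]1`. C5 carries the chlorine and sits next to the ring oxygen. C6 sits on the other side of that oxygen and bears a hydrogen. C3 and C4 lie between them.

The second molecule, `C=CC(=O)OC`, is an alkene with a methyl ester group; with labels it reads `COC(=O)[CH:1]=[CH2:2]`. Which end carries the ester? C1 does. C2 is the methylene end.

Now look at the product, `COC(=O)[C@@H:1]1[C@@:5]2(Cl)O[C@H:6]([CH:4]=[CH:3]2)[CH2:2]1`. What has to happen? C5-C1 forms and C6-C2 forms. C5-C3 drops to a single bond, C4-C6 drops to a single bond, and C1-C2 drops to a single bond. C3-C4 rises to a double bond. In the product the carbon with the chlorine is joined to the carbon with the ester group, and the oxygen bridges C5 and C6.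

What does the saddle point look like? There the reacting atoms form a ring of six atoms, and its shape is endo, with the ester partner s-cis. The saddle point and the minima on both sides were optimised at B3LYP-D3(BJ)/def2-SVP in the gas phase. Every other level you will meet below is a single point on those geometries.

Here are the open questions. How high is the barrier at the level of the geometries? What do the three other levels give for the same step? By how much does each stand apart from the starting level?

One convention comes before any number: energies are given in electronic energy at B3LYP-D3(BJ)/def2-SVP in the gas phase, unless something else is named, and a barrier is counted from the separated molecules.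

Take the barriers in turn. The optimisation level itself yields a 12.6 kcal/mol barrier in electronic energy above the separated molecules at B3LYP-D3(BJ)/def2-SVP in the gas phase. A second level then returns a 21.2 kcal/mol barrier in electronic energy above the separated molecules at B3LYP/6-31G(d)//B3LYP-D3(BJ)/def2-SVP in the gas phase. Next you find a 14.4 kcal/mol barrier in electronic energy above the separated molecules at M06-2X/6-311+G(d,p)//B3LYP-D3(BJ)/def2-SVP in the gas phase. The fourth value is a 16.8 kcal/mol barrier in electronic energy above the separated molecules at ωB97M-V/def2-TZVP//B3LYP-D3(BJ)/def2-SVP in the gas phase.

And the energy of the whole step? At the starting level the calculation finds a reaction energy in electronic energy between the separate, relaxed molecules of the two sides at B3LYP-D3(BJ)/def2-SVP in the gas phase that comes to -12.7 kcal/mol. In the same order of levels, you then have a reaction energy in electronic energy between the separate, relaxed molecules of the two sides at B3LYP/6-31G(d)//B3LYP-D3(BJ)/def2-SVP in the gas phase that comes to -6.1 kcal/mol. After that comes a reaction energy in electronic energy between the separate, relaxed molecules of the two sides at M06-2X/6-311+G(d,p)//B3LYP-D3(BJ)/def2-SVP in the gas phase that comes to -16.6 kcal/mol. The list closes with a reaction energy in electronic energy between the separate, relaxed molecules of the two sides at ωB97M-V/def2-TZVP//B3LYP-D3(BJ)/def2-SVP in the gas phase that comes to -17.0 kcal/mol.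

Now the shifts of the barrier, level by level. Going from B3LYP-D3(BJ)/def2-SVP to B3LYP/6-31G(d)//B3LYP-D3(BJ)/def2-SVP, in electronic energy in the gas phase, raises the barrier, counted from the separated molecules, by 8.6 kcal/mol. Going from B3LYP-D3(BJ)/def2-SVP to M06-2X/6-311+G(d,p)//B3LYP-D3(BJ)/def2-SVP, in electronic energy in the gas phase, raises the barrier, counted from the separated molecules, by 1.8 kcal/mol. Going from B3LYP-D3(BJ)/def2-SVP to ωB97M-V/def2-TZVP//B3LYP-D3(BJ)/def2-SVP, in electronic energy in the gas phase, raises the barrier, counted from the separated molecules, by 4.3 kcal/mol.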